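Start with what sits on the reacting atoms. In `N#C[C:8]#[N+:9][O-:6]` the carbon C8 carries a cyano group and is triply bonded to N9, which bears a formal positive charge; N9 is in turn bonded to O6, which bears the formal negative charge. In `CO/[CH:5]=[CH:7]/C#N` the double bond C7-C5 has a methoxy group on C5 and a cyano group on C7, placed trans to each other. So each end of the alkene has its own substituent, and the three-atom partner has a carbon end and an oxygen end.

The product is `CO[C@H:5]1[O:6][N:9]=[C:8](C#N)[C@@H:7]1C#N`. Reading it against the starting materials, C8-C7 forms and O6-C5 forms, so a ring closes. The ring as drawn holds five atoms: two carbons from the alkene, then the carbon, nitrogen and oxygen of the other partner. In it the methoxy-bearing carbon is attached to the ring oxygen, and the two cyano groups end up on neighbouring ring carbons. The bond C8-N9 drops to a double bond and C7-C5 drops to a single bond. The reacting atoms form a ring of five atoms at the transition state.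

Three things are open for someone who wants to know how this ring closure runs. How high is the top of the path? Where along the bond changes does that top lie? And do the carbon-carbon bond and the carbon-oxygen bond close together, or one after the other?

Two conventions are needed to read what comes next. For the energies, the level is B3LYP-D3(BJ)/def2-SVP in the gas phase and the energies are given in electronic energy, unless something else is named; a barrier is counted from the complex of the two partners. For the bonding, bond orders are Wiberg bond orders in the IAO basis and charges are IAO charges.

Now walk along the path from the reactant end, keeping an eye on the two gaps that have to close, the one between C8 and C7 and the one between O6 and C5. Near the top of the energy profile, at 25% of the stretch of the path in which the bonds change the electronic energy at B3LYP-D3(BJ)/def2-SVP in the gas phase is 15.8 kcal/mol above the complex of the two partners, with C8-C7 at 2.22 Å (bond order 0.27), O6-C5 at 2.40 Å (0.17). As for the location of the top itself, the transition state comes at 27% of the stretch of the path in which the bonds change. Going by the bonds, judged by how far the bond changes have come, the transition state is early.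

The height of the climb comes out as a 15.8 kcal/mol barrier in electronic energy above the complex of the two partners at B3LYP-D3(BJ)/def2-SVP in the gas phase. A single-point energy on the same geometries yields a 17.8 kcal/mol barrier in electronic energy above the complex of the two partners at ωB97M-V/def2-TZVP//B3LYP-D3(BJ)/def2-SVP in the gas phase.

Next comes the question of sequence, which is answered by following both new bonds through the whole stretch. The calculation finds that along the path C8-C7 changes before O6-C5. For the carbon-carbon bond, C8-C7 reaches half of its change at 39% of the stretch of the path in which the bonds change. For the carbon-oxygen bond, O6-C5 reaches half of its change at 59% of that stretch. On the overall course, the path runs in one stage.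

What remains is the product end, where the thing to look at is how close each of the two gaps has come to the length of an ordinary ring bond, and where the energy stands: at 97% of the stretch of the path in which the bonds change the electronic energy at B3LYP-D3(BJ)/def2-SVP in the gas phase is 24.9 kcal/mol below the complex of the two partners, with C8-C7 at 1.54 Å (bond order 0.93), O6-C5 at 1.61 Å (0.78).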